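`O=[CH:6][C:2](O)(O)[NH2:5]`

The ring of four reacting atoms at the saddle point is made up of C2, N5, H5 and C6, in the step `O=[CH:6][C:2](O)(O)[NH2:5]>>O[C:2](O)=[NH:5].O=[CH2:6]`. The steps of one class all share one pattern of changing bonds between the same elements; in this step a carbon-hydrogen bond forms, a carbon-carbon bond breaks, a hydrogen-nitrogen bond breaks and a carbon-nitrogen single bond becomes a double bond; the members are steps that start from one molecule, taken from two public data sets and computed anew. Membership goes by the changing bonds and by which of them share an atom, not by what else the molecule bears; the largest member has 9 non-hydrogen atoms.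

The reactant `[NH2:5][C:2](O)(O)[CH:6]=O` is one open-chain molecule built on two adjacent carbons. C2 is a saturated carbon with four single bonds: to C6, to N5 and to two hydroxyl groups. C6 is an aldehyde carbon, with a double bond to oxygen, one hydrogen and its single bond to C2. N5 is the nitrogen of an amino group and bears two hydrogens, of which H5 is the one that reacts. In the reactant, H5 and C6 share no bond, while C6 and N5 are both attached to C2. In the step, C6-H5 forms, N5-H5 breaks, C2-C6 breaks, and C2-N5 rises to a double bond. One molecule gives two, `[NH:5]=[C:2](O)O` and `[CH2:6]=O`. What is new in `[NH:5]=[C:2](O)O` is the double bond between C2 and N5, and N5 now bears one hydrogen. What is new in `[CH2:6]=O`, formaldehyde, is the bond to H5, and C6 now bears two hydrogens beside its oxygen.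

One level throughout, B3LYP-D3(BJ)/def2-SVP, geometries and harmonic frequencies included; 298.15 K, an ideal gas at 1 atm; in this class one molecule passes through the saddle point; each barrier is taken from the minimum at the reactant end of the path. From electronic to Gibbs free energy a barrier adds three changes: zero-point energy, thermal enthalpy, and entropy times minus the temperature. A correction of -2.7 kcal/mol leads from this step's barrier of 84.3 kcal/mol in electronic energy to 81.6 kcal/mol in free energy. Four in five of 163 counted steps of the class show a correction from -7.4 kcal/mol to -3.5 kcal/mol, median -5.2 kcal/mol; this step's correction lies over that range. With only the electronic barrier of a further step in hand: take off 5.2 kcal/mol, keep 2.2 kcal/mol as margin; at least four of five counted steps lay inside. Here: 84.3 kcal/mol less 5.2 kcal/mol leaves 79.1 kcal/mol, against 81.6 kcal/mol computed: 2.5 kcal/mol apart, outside the margin.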